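Bonds to make in `F[C:7]([CH:6]=[CH2:8])=[CH2:2].C1CC1[CH:1]=[O:9]>>F[C:7]1=[CH:6][CH2:8][C@H:1](C2CC2)[O:9][CH2:2]1`: C8-C1 and C2-O9. The step drawn here, read from left to right, is a hetero-Diels-Alder reaction of a diene with a heterodienophile. The diene is `[CH2:8]=[CH:6][C:7](=[CH2:2])F`, a chain of four carbons running C2, C7, C6, C8, with its double bonds at C7-C2 and C8-C6. Fluorine sits on the inner carbon C7, and the other inner carbon, C6, carries one hydrogen. The two ends, C2 and C8, are methylene ends. The heterodienophile is `[O:9]=[CH:1]C1CC1`, cyclopropanecarbaldehyde, with its carbonyl at C1-O9: C1 bears one hydrogen and the cyclopropyl group, and O9 bears nothing else. C8, the end beside C6, bonds to the carbonyl carbon C1, and C2, the end beside the fluorine-bearing C7, bonds to O9. Nothing has to break outright: C1-O9, C7-C2 and C8-C6 each drop to a single bond, and C6-C7 rises to a double bond. The product `F[C:7]1=[CH:6][CH2:8][C@H:1](C2CC2)[O:9][CH2:2]1` has a new six-membered ring holding one oxygen, O9, which now links C1 and C2. The ring's one double bond is C6-C7, with fluorine on C7. C1 is now a ring carbon with its hydrogen and cyclopropyl group, drawn with a defined configuration. B3LYP-D3(BJ)/def2-SVP for energies, geometries and harmonic frequencies alike, ideal gases at 298.15 K and 1 atm each; in this class two molecules meet at the saddle point, and barriers count from the separated molecules. This step's numbers are for its exo transition state, which lies above the endo one. The Gibbs free energy of activation is the electronic barrier plus the changes in zero-point energy and thermal enthalpy, plus the entropy term, which is minus the temperature times the change in entropy. This step's barrier: 28.6 kcal/mol in electronic energy, 43.1 kcal/mol in free energy; the correction is +14.5 kcal/mol. Taken alone the entropy term amounts to +13.9 kcal/mol; joining two freely moving molecules into one unit at the saddle point trades translation and rotation for vibration. 630 steps counted for the class: a median correction of +15.1 kcal/mol, four in five between +14.2 kcal/mol and +15.9 kcal/mol; this step's correction lies inside that range. Adding 15.1 kcal/mol to the electronic barrier of each of these steps gave the one in free energy to within 0.9 kcal/mol in at least four cases in five: the margin to keep. Here: 43.7 kcal/mol by the sum, 43.1 kcal/mol by the calculation: 0.6 kcal/mol apart, inside the margin.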